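Begin with what stays the same on both sides of the step: the six-membered lactam fused to its benzene ring, the methoxy group on the lactam ring, and the free butenyl chain on the quaternary carbon all sit untouched, and rhodium keeps its other hydrogen. Here is the whole step.

`[RhH2+:1]<-1<-2(<-[CH2:3]=[CH:7]2CC[C@]2(C(Nc3ccccc3[C@H]2OC)=[O:6])CCC=C)(<-[P:8](CC[P:5]1(C)C)(C)C)<-[OH:4]C>>[RhH+:1]<-1(<-[P:5](C)(C)CC[P:8]1(C)C)([C@@H:7]([CH3:3])CC[C@@]1([C@H](OC)c2c(cccc2)NC1=[O:6])CCC=C)<-[OH:4]C`

Arrows in the drawing mark ligand atoms that lend electrons to the metal, and arrows from neighbouring carbons stand for one side-on hold. What sits on the metal? In the starting complex Rh1 holds bis(dimethylphosphino)ethane and methanol, and at the start the alkene is already lined up with the bond from Rh1 to H1. Now read the alkene for yourself: C3 is its terminal carbon, and C7 carries the two-carbon link to the quaternary carbon of the lactam. What happens here is an insertion of an alkene into one rhodium-hydrogen bond of a cationic dihydride. Which bonds change? C3-H1 forms, and Rh1-H1 and Rh1-C3 pass into an agostic contact. In the end drawing you find C7 on rhodium as a secondary alkyl carbon, and C3 has become a methyl group. The source of both energies and geometries is the neural network potential OrbMol v2. The complex bears a single positive charge in all, and no counterion was included, and one arrangement of the ligands was computed.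

A forecast came first, made with the drawing, the type of step and a note on the start, and with no number. The forecaster read the centre as a cationic rhodium held by a strongly donating chelate, with the methanol only weakly attached, and saw that sending H1 to the unhindered end C3 left the more crowded C7 on the metal. It reasoned that a hydrogen passing to an aligned, side-held alkene had an easy path, as the round hydrogen orbital could reach C3 while still holding on to rhodium, and that the positive charge made the alkene eager to accept it. It therefore settled on a small barrier, pushed up a little by the bulk at C7 tightening against the methyl groups on phosphorus. The downhill drive it judged only moderate: a carbon-hydrogen bond and a metal-alkyl bond replaced a metal-hydride bond and the alkene pi bond, yet the metal ended short of a ligand. A contact from the new methyl group, the amide oxygen O6 or the methanol, it thought, might win part of that back. For the saddle point it pictured a fairly early, four-centred geometry with real stretching of Rh1-H1.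

Now put that forecast beside the calculation. OrbMol v2 aims to copy ωB97M-V/def2-TZVPD; a small network trained at this level on like steps corrected its electronic energies. Electronic energies hold no zero-point energy, and a hydrogen moves in this step. Counting starts at the starting form, with gas-phase electronic energy. How far up does the path go? It passes through a saddle point 2.7 kcal/mol above the start. A single starting conformer stands behind the barrier. For the barrier the forecast stood at 7.0 kcal/mol, 4.3 kcal/mol too high. And where does it finish? The step ends 2.5 kcal/mol below its start, which leaves 5.2 kcal/mol for the reverse step. The guess for the end minus the start, -6.0 kcal/mol, lay 3.5 kcal/mol too low. In one direction, forward or back, the barrier lies near the method's error.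

What do the atoms do along the way? Rh1-H1 moves from 1.57 Å before the step to 1.61 Å at the saddle and to 1.82 Å after the step. For Rh1-H1 in the transition structure the guess came to 1.68 Å, 0.07 Å too long. Rh1-C3 is 2.27 Å before the step, 2.24 Å at the saddle point and 2.31 Å after the step, and C7-C3 is 1.38 Å before the step, 1.42 Å at the transition state and 1.49 Å after the step. At the transition state Rh1-C7 is 2.18 Å, after the step 2.08 Å, and the angle C7-Rh1-H1 passes from about 100° through about 85° at the saddle point to 70°. On the chelate, Rh1-P5 runs from 2.38 Å through 2.34 Å at the saddle point to 2.24 Å, and before the step Rh1-P8 is 2.25 Å, at the saddle point 2.29 Å, after the step 2.35 Å. After the step C3-H1 measures 1.19 Å, and no length is given for C3-H1 at the saddle, where the method is less sure. At the end H1 and C3 are held by Rh1 in an agostic contact that is not drawn. What of the methanol? The distance H4···O6 keeps the value 1.7 Å from start to end.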